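Student: Where along its path does this reaction pass its transition state, and how high does that point stand?

Tutor: Begin with the ring of five atoms in which the bonds change, and read it off the reaction as drawn: `CC/[CH:9]=[N+:7](/C)[O-:2].CCOC[C:8]#[CH:6]>>CCOC[C:8]1=[CH:6][C@H:9](CC)[N:7](C)[O:2]1`. As drawn, from left to right, this step is a 1,3-dipolar cycloaddition of a nitrone to an alkyne.

Let us take the two molecules one at a time. In `CC/[CH:9]=[N+:7](/C)[O-:2]`, C9 carries a hydrogen and an ethyl group and is double-bonded to N7. N7 also carries a methyl group and the positive formal charge, and O2, bonded to N7, carries the negative one. In `CCOC[C:8]#[CH:6]`, C6 is the terminal carbon, with its hydrogen, and a triple bond joins it to C8, which carries the ethoxymethyl group. So the ring holds C9, N7 and O2 from the one molecule, and C6 and C8 from the other.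

Now read the drawing of the product, `CCOC[C:8]1=[CH:6][C@H:9](CC)[N:7](C)[O:2]1`. Two bonds form, C9-C6 and O2-C8. C9-N7 drops to a single bond. C6-C8 is drawn there as a double bond, and both formal charges are gone. C9 now stands in the ring bonded to C6 and N7, and it keeps its hydrogen and the ethyl group.

We need two conventions for the walk along the path. The one for energies: unless the sentence names something else, read every energy as electronic energy at B3LYP-D3(BJ)/def2-SVP in the gas phase and every barrier as measured from the complex of the two partners. The one for bonds: the bond orders are of Wiberg's kind, in the IAO basis.

Start from the reactant end and look at the atom pairs C9 with C6 and O2 with C8: the point at 25% of the stretch of the path in which the bonds change has an electronic energy at B3LYP-D3(BJ)/def2-SVP in the gas phase of 12.5 kcal/mol above the complex of the two partners, with 2.34 Å for C9-C6 (bond order 0.19), 2.32 Å for O2-C8 (0.15).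

Where does the transition state lie? 38% of the stretch of the path in which the bonds change lies before the transition state.

How far have the forming bonds come at the transition state? The two forming bonds have made 30% of their change in bond order at the transition state, on average: by that measure (under 40% early, over 60% late) it is early; where it lies on the way, in per cent of the stretch, is another measure.

And what do the atoms C9, C6, O2 and C8 show at that place? The point at 38% of the stretch of the path in which the bonds change has an electronic energy at B3LYP-D3(BJ)/def2-SVP in the gas phase of 14.3 kcal/mol above the complex of the two partners, with 2.16 Å for C9-C6 (bond order 0.35), 2.19 Å for O2-C8 (0.27).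

How high is the climb to the transition state? The calculation gives a 14.3 kcal/mol barrier above the complex of the two partners, in electronic energy at B3LYP-D3(BJ)/def2-SVP in the gas phase. Beside it stands a 17.5 kcal/mol barrier above the complex of the two partners, in electronic energy at ωB97M-V/def2-TZVP//B3LYP-D3(BJ)/def2-SVP in the gas phase.

The path runs in one stage.

Next, look again at C9-C6 and O2-C8: the point at 77% of the stretch of the path in which the bonds change has an electronic energy at B3LYP-D3(BJ)/def2-SVP in the gas phase of 9.5 kcal/mol below the complex of the two partners, with 1.68 Å for C9-C6 (bond order 0.87), 1.77 Å for O2-C8 (0.73).

The point at 77% of that stretch is not the path's end: its energy stands 34.4 kcal/mol above the minimum at the product end of the path. The calculation finds a reaction energy that comes to -43.9 kcal/mol between the minima at the two ends of the path, in electronic energy at B3LYP-D3(BJ)/def2-SVP in the gas phase.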